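The azomethine ylide `CC(=O)/[CH:6]=[N+:1](\C)[CH2-:2]` carries an acetyl group on C6 and a methyl group on N1, with the formal positive charge on N1 and the formal negative charge on the methylene end C2; the alkene `CO/[CH:3]=[CH:5]/C` carries a methoxy group on C3 and a methyl group on C5, and C6, C3 and C5 each bear one hydrogen. The whole step as drawn is `CC(=O)/[CH:6]=[N+:1](\C)[CH2-:2].CO/[CH:3]=[CH:5]/C>>CO[C@H:3]1[C@H:6](C(C)=O)[N:1](C)[CH2:2][C@@H:5]1C`. As drawn, from left to right, this step is a 1,3-dipolar cycloaddition of an azomethine ylide to an alkene. Two bonds form, C6-C3 and C2-C5, between the ends of the ylide and the two alkene carbons. C6 thereby joins the carbon bearing the methoxy group, and C2 joins the carbon bearing the methyl group. C3-C5 and C6-N1 each drop to a single bond. N1 and C2 are left without formal charge, and the product `CO[C@H:3]1[C@H:6](C(C)=O)[N:1](C)[CH2:2][C@@H:5]1C` is a neutral pyrrolidine, a ring of five atoms: N1, C2, C5, C3 and C6. C3, C5 and C6 are stereocentres in it, each drawn with a defined configuration. The transition state is endo, with the acetyl carbonyl group s-cis to the reacting C6-N1 double bond. Endo and exo go by the alkene's methyl group here, and not by its ether group. Barriers are told in electronic energy, at B3LYP-D3(BJ)/def2-SVP; barriers are heights above the separated molecules; the structures are the gas-phase ones throughout, and a solvent model is laid on them in single-point calculations. In the gas phase this step's barrier is 4.0 kcal/mol; in a conductor-like polarizable continuum model of acetonitrile it is 5.6 kcal/mol: a change of +1.6 kcal/mol. Taking the 168 counted steps of the class together, a median shift of +2.4 kcal/mol is found, and a span of +1.6 kcal/mol to +3.5 kcal/mol for eight of ten; this step is one of the counted; it lies at the lower edge of that span. Turning to a further step of this class, the barrier in the gas phase plus 2.4 kcal/mol serves as the estimate of the one in the conductor-like model of acetonitrile, the margin being 1.1 kcal/mol (so far does the span reach from its median); the margin tells how well the one medium's barrier can stand in for the other's, nothing on the continuum model's accuracy. This step's barrier by the rule is 4.0 kcal/mol plus 2.4 kcal/mol, which is 6.4 kcal/mol; in the conductor-like model of acetonitrile the calculation finds 5.6 kcal/mol; the two lie 0.8 kcal/mol apart, inside the margin; without the 2.4 kcal/mol of the rule the gap is 1.6 kcal/mol.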